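`O=[CH:8][C@@H:2]1C[C@@H:1]1[OH:5]`

What has to happen to the bonds? O5-C8 forms, C2-C8 breaks and O5-C1 breaks. The ring bond C1-C2 rises to a double bond. That list comes straight from the drawn reaction, `O=[CH:8][C@@H:2]1C[C@@H:1]1[OH:5]>>C1[CH:1]=[CH:2]1.O=[CH:8][OH:5]`.

The starting molecule `O=[CH:8][C@@H:2]1C[C@@H:1]1[OH:5]` is a three-membered carbon ring. C1 carries the hydroxyl oxygen O5. Its ring neighbour C2 carries the aldehyde carbon C8. The products are `C1[CH:1]=[CH:2]1` and `O=[CH:8][OH:5]`. In the second product O5 sits on C8, so the hydroxyl group has moved from the ring to the aldehyde carbon, and that carbon has left the ring with it. The four reacting atoms C1, C2, C8 and O5 make a ring of four at the transition state.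

A sceptic wants several things settled. Where do the atoms stand at the start of the stretch in which the bonds change, and what has been paid by then? Does oxygen let go of C1 while it takes hold of C8, or are these separate events? Where does the transition state lie? How high is it?

Two conventions come before any number. For the energies, unless something else is named, an energy here is an electronic energy at B3LYP-D3(BJ)/def2-SVP in the gas phase, and a barrier is counted from the minimum at the reactant end of the path. For the bonds, bond orders are Wiberg bond orders in the IAO basis.

Now the start of the stretch, where the thing to look at is the gap between oxygen and the aldehyde carbon, set against the two bonds that are to be given up. The calculation gives that at 1% of the stretch of the path in which the bonds change the electronic energy at B3LYP-D3(BJ)/def2-SVP in the gas phase is 14.7 kcal/mol above the minimum at the reactant end of the path, with O5-C8 at 2.20 Å (bond order 0.07), C2-C8 at 1.53 Å (0.95), O5-C1 at 1.41 Å (0.97).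

What must be known next is how oxygen handles its two partners. On that, along the path O5-C8 and O5-C1 change together. Is there a resting place on the way? The calculation finds that the path runs in one stage.

Where is the top? According to the calculation, the transition state comes at 58% of the stretch of the path in which the bonds change. Its character is also given: judged by how far the bond changes have come, the transition state is late.

Beyond the top the question is what remains of the two old bonds, and how the new bond of oxygen to the aldehyde carbon stands. The calculation gives that at 76% of the stretch of the path in which the bonds change the electronic energy at B3LYP-D3(BJ)/def2-SVP in the gas phase is 68.7 kcal/mol above the minimum at the reactant end of the path, with O5-C8 at 1.44 Å (bond order 0.88), C2-C8 at 2.13 Å (0.18), O5-C1 at 2.18 Å (0.07).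

Last, the height. The path's own level yields a 79.8 kcal/mol barrier in electronic energy above the minimum at the reactant end of the path at B3LYP-D3(BJ)/def2-SVP in the gas phase. Does a second functional on the same geometries tell of another height? It yields an 81.8 kcal/mol barrier in electronic energy above the minimum at the reactant end of the path at ωB97M-V/def2-TZVP//B3LYP-D3(BJ)/def2-SVP in the gas phase.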